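`Fc1ccccc1[C:3]#[N+:1][S-:4].C[CH:6]=[CH2:7]`

Both reactions start from the same dipole, `Fc1ccccc1[C:3]#[N+:1][S-:4]`, whose chain runs from C3, the carbon bearing the fluorophenyl ring, through N1 to the sulfur S4. Its partner is a terminal alkene with an unsubstituted methylene end, C7, and a substituted end, C6. The drawn product pairs these ends in one way: C3-C7 forms and S4-C6 forms. C7-C6 drops to a single bond, and C3-N1, drawn as a triple bond in the dipole, is a double bond in the product. Each product, `C[C@@H:6]1[CH2:7][C:3](c2ccccc2F)=[N:1][S:4]1` and `NC(=O)[C@H:6]1[CH2:7][C:3](c2ccccc2F)=[N:1][S:4]1`, holds a five-membered ring. The one change stands on C6, an atom that forms a new bond to S4: the methyl member carries a methyl group there, as in `[CH2:7]=[CH:6]C`, and the carbamoyl member a carbamoyl group, as in `[CH2:7]=[CH:6]C(N)=O`. The group thus sits directly on a reacting atom, next to C7.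

The forecaster reasoned that the dipole would act through C3, mistaking that carbon for its nucleophilic end, which in a nitrile sulfide is the sulfur. It reasoned that the barrier should then depend on how low the empty orbital of the alkene lay. A carbamoyl group in conjugation with the double bond was thought to lower that orbital and to make C7 more receptive to C3. The forecaster expected a methyl group to do the opposite and to push a little electron density toward C7. The forecaster concluded that the carbamoyl member would have the lower barrier. That margin would be the one typical of swapping a conjugating acceptor for a weak donor.

The level is ωB97M-V/def2-TZVP//B3LYP-D3(BJ)/def2-SVP in the gas phase and the energies are given in electronic energy, unless something else is named; a barrier is counted from the separated molecules. Concerning the ordering of the two members, the blind forecast that the carbamoyl member would have the lower barrier holds: the barrier in electronic energy above the separated molecules at ωB97M-V/def2-TZVP//B3LYP-D3(BJ)/def2-SVP in the gas phase for the methyl member, 9.6 kcal/mol, is higher than that for the carbamoyl member, 5.8 kcal/mol. The barrier in electronic energy above the separated molecules at ωB97M-V/def2-TZVP//B3LYP-D3(BJ)/def2-SVP in the gas phase of the carbamoyl member lies 3.8 kcal/mol below that of the methyl member. The blind forecast of 4.0 kcal/mol for the gap by which the carbamoyl member would lie below the other, both barriers taken in electronic energy above the separated molecules at ωB97M-V/def2-TZVP//B3LYP-D3(BJ)/def2-SVP in the gas phase, came out 0.2 kcal/mol too large, which counts as a hit.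

The transition states come next. By bond order is meant the Wiberg bond order in the IAO basis, at B3LYP-D3(BJ)/def2-SVP. The group stands on C6, and the bond to ask about at that atom is S4-C6. The partner bond at the methylene end is C3-C7. The two members are about the same in the C3-C7 distance, the S4-C6 distance, the share of its change in bond order that C3-C7 has made and the share of its change in bond order that S4-C6 has made, all at the transition state. Along the path, the transition state is early in both members. The geometries themselves come with a barrier for each member, and the barrier in electronic energy above the separated molecules at B3LYP-D3(BJ)/def2-SVP in the gas phase for the carbamoyl member, 1.5 kcal/mol, is lower than that for the methyl member, 5.4 kcal/mol. At the end of the step stands the ring, and the reaction energy in electronic energy between the separate, relaxed molecules of the two sides at ωB97M-V/def2-TZVP//B3LYP-D3(BJ)/def2-SVP in the gas phase for the methyl member, -53.3 kcal/mol, and that for the carbamoyl member, -53.8 kcal/mol, are about the same.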